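On the carbon end of the sulfine `N#CC/[CH:4]=[S+:7]/[O-:6]`, C4 carries one hydrogen and a cyanomethyl group, a methylene linked to a cyano group. This group is drawn trans to O6 across the double bond C4-S7. S7 bears the formal positive charge, and O6, singly bonded to S7, bears the formal negative charge. The second reactant, `C[C:8]#[C:3]c1ccoc1`, is an internal alkyne. Its triple bond C3-C8 has a methyl group on C8 and a furan ring on C3, and neither alkyne carbon carries a hydrogen. The furan ring is attached through a ring carbon that has no bond to the ring oxygen.

The chain C4, S7, O6 of the sulfine adds across the two alkyne carbons, and two new bonds form: C4-C3 joins the sulfine carbon to the furan-bearing alkyne carbon, and O6-C8 joins the oxygen to the methyl-bearing alkyne carbon. C4-S7 drops to a single bond, and C3-C8, triple in the alkyne, is drawn as a double bond in the product. The product, `C[C:8]1=[C:3](c2ccoc2)[C@@H:4](CC#N)[S:7][O:6]1`, is a neutral five-membered ring that runs O6, S7, C4, C3, C8, with sulfur and oxygen as neighbours in the ring. The formal charges on S7 and O6 are absent from this drawing. The methyl group stays on C8 and the furan ring stays on C3, at the two ends of the ring's double bond. The furan ring therefore stands next to C4. C4 keeps its hydrogen and its cyanomethyl group, lies between C3 and S7, and is a stereocentre, drawn with one configuration. The cyano group and the furan ring are drawn unchanged, outside the new ring.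

39 reactions that we have computed ourselves make up a card of this reaction's class: each, as drawn, a 1,3-dipolar cycloaddition of a sulfine (a thiocarbonyl oxide) to an alkyne, each with a path that joins its two ends; all of them pair a thiocarbonyl S-oxide with an internal alkyne, and vary in the group trans to the oxygen on the thiocarbonyl S-oxide's hydrogen-bearing carbon and in the group on the triple bond across from the methyl group. Energies are electronic energies at ωB97M-V/def2-TZVP//B3LYP-D3(BJ)/def2-SVP in the gas phase; a barrier counts from the separated molecules. From 17.9 kcal/mol to 24.1 kcal/mol run the middle eight tenths of the card's barriers; the median of all is 21.2 kcal/mol. The card's test on itself: each member is left out in turn and given the median of the others; the mean absolute error is 2.0 kcal/mol, and 49% of the estimates lie within two kcal/mol. The card's estimate for this reaction, made without it, comes to 21.3 kcal/mol. The barrier from the calculation itself is 19.5 kcal/mol. Against the card's middle eight tenths this barrier lies inside the span. At 1.8 kcal/mol too high, the estimate's miss is about as large as the card's mean error of 2.0 kcal/mol. At the saddle point, C4-C3: between 2.16 Å and 2.31 Å in eight of ten of the card's reactions, 2.28 Å by the card's estimate, 2.28 Å in the calculation; O6-C8: between 2.09 Å and 2.28 Å in eight of ten of the card's reactions, 2.20 Å by the card's estimate, 2.09 Å in the calculation. By how far its bonds have changed, this is an early transition state.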